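Let us begin with what the forecaster could see: the two structures, the bonds that change, the level, the medium and the question put to it. What it could not see is any number from the calculation. Here is the step on the board: `FC(F)(F)[C:6]([CH:2]=[CH2:3])=[CH2:1].CC/[CH:9]=[N:7]/C>>CC[C@@H:9]1[CH2:1][C:6](C(F)(F)F)=[CH:2][CH2:3][N:7]1C`.

The step drawn here, read from left to right, is a hetero-Diels-Alder reaction of a diene with a heterodienophile.

Partner A is `[CH2:3]=[CH:2][C:6](=[CH2:1])C(F)(F)F`, which bears C1, C2, C3 and C6, and partner B is `CC/[CH:9]=[N:7]/C`, which bears N7 and C9.

Let us read the drawing. In partner A, C6 carries the trifluoromethyl group and is bonded to C1 and C2, and C2 is bonded to C3. In partner B, C9 carries an ethyl group and N7 carries a methyl group. Two bonds form, C1-C9 and C3-N7, and they close a six-membered ring. In the drawn product, C6-C2 is the double bond, while C1-C6, C2-C3 and C9-N7 are single bonds.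

What can someone make of this from the structures alone? The forecaster thought that the imine would be a poor partner, since its carbon-nitrogen double bond carried no activating group. It expected the trifluoromethyl group to pull electron density from the diene and to weaken its donation into the imine carbon. The forecaster concluded that nothing here would make the step easy. The forecaster pictured C9 as the electrophilic end of the polarised double bond, and it expected C1-C9 to be the more advanced bond at the transition state, with C3-N7 trailing. The forecaster judged that both new bonds would still be distant from their final lengths while the diene had already lost much of its conjugation, and it concluded that the transition state would be central.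

We now leave the forecast and turn to the calculation. Energies are given in electronic energy at B3LYP-D3(BJ)/def2-TZVP//B3LYP-D3(BJ)/def2-SVP in the gas phase and a barrier is counted from the separated molecules, unless something else is named.

Let us put the energies on the board, with the two ends of the step to begin with. Here we write a reaction energy of -28.0 kcal/mol between the separate, relaxed molecules of the two sides, in electronic energy at B3LYP-D3(BJ)/def2-TZVP//B3LYP-D3(BJ)/def2-SVP in the gas phase. For the climb to the saddle point, the calculation gives a barrier of 19.4 kcal/mol above the separated molecules, in electronic energy at B3LYP-D3(BJ)/def2-TZVP//B3LYP-D3(BJ)/def2-SVP in the gas phase. The blind forecast of 27.0 kcal/mol for the barrier in electronic energy above the separated molecules at B3LYP-D3(BJ)/def2-TZVP//B3LYP-D3(BJ)/def2-SVP in the gas phase lies 7.6 kcal/mol over the calculated value.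

We move on to the geometry of the saddle point, taking the new carbon-carbon bond to begin with. The optimised structure has a C1-C9 distance of 2.55 Å at the transition state. The forecast of 2.15 Å for C1-C9 is 0.40 Å shorter than the calculated value.

Now the new carbon-nitrogen bond, where the same structure shows a C3-N7 distance of 1.89 Å. The forecast of 2.35 Å for C3-N7 is 0.46 Å longer than the calculated value.

Beside those two entries we write the ring as it ends up, with a C1-C9 distance of 1.54 Å at the product end of the path and a C3-N7 distance of 1.46 Å.

The board now needs bond orders: the charges are IAO charges and the bond orders are of Wiberg's kind, in the IAO basis, at B3LYP-D3(BJ)/def2-SVP. The bond order of C1-C9 at the transition state, 0.23, is smaller than that of C3-N7, 0.51. The bonds of the diene unit stand at the same point with C1-C6 with a bond order of 1.57 at the transition state, C6-C2 with a bond order of 1.31 and C2-C3 with a bond order of 1.38. The carbon-nitrogen bond of partner B comes in with C9-N7 with a bond order of 1.60.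

How far along the path have we come, then? C1-C9 stands at 23% of its change in bond order, and C3-N7 stands at 50% of its change in bond order. The blind forecast that C1-C9 would be the more advanced bond does not hold: C3-N7 leads. On average the two forming bonds stand at 36% of their change in bond order. The blind forecast that the transition state would be central does not hold: the saddle point is early. This step's reaction energy is better taken from ωB97M-V/def2-TZVP, which on the same geometries gives -36.0 kcal/mol.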